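What sits on the reacting atoms? In `[H]/N=[C:4](/C)[NH2:6]` the carbon C4 carries a methyl group, a doubly bonded imine nitrogen and the amino nitrogen N6. In `C/[N:7]=[N:9]/N` the nitrogen N7 bears a methyl group and is doubly bonded to N9, which bears an amino group.

Which bonds have to change? The product is `[H]/N=[C:4](/C)[N:9](N)[N:7](C)[NH2:6]`, a single molecule. In it N9 is bonded to C4, and N6 is bonded to N7. So N9-C4 forms, N7-N6 forms, and C4-N6 breaks. The double bond N9-N7 drops to a single bond. The four atoms C4, N6, N7 and N9 make up a ring of four atoms at the transition state.

What would one expect from the drawing alone? The forecaster reasoned that a four-centre exchange among such atoms should be poorly stabilised and costly. It reasoned that the lone pair on N6 would be shared with the imine, so that stretching the bond from N6 to carbon would cost extra. The forecaster held that the new nitrogen-nitrogen bond would be weak, and that an energetically unfavourable change would raise the barrier further. For the geometry, the forecaster argued that the imine nitrogen could support C4 as N6 departs, so that the cleavage should be the more advanced change. It thought that N9 would be a weak nucleophile, and that its bond to carbon should be formed to a lesser extent.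

How long are the three bonds at the saddle point? The calculation gives 1.97 Å for N9-C4 and 1.63 Å for N7-N6 and 1.58 Å for C4-N6 at the transition state. On the forming bond to carbon: the forecast of 2.00 Å for N9-C4 came out 0.03 Å too long, which counts as a hit. On the breaking bond: the forecast of 1.95 Å for C4-N6 came out 0.37 Å too long.

How far has each bond come? A word on terms: by bond order is meant the Wiberg bond order in the IAO basis, by charge the IAO charge, at B3LYP-D3(BJ)/def2-SVP on the data set's geometries. The calculation finds that N9-C4 has made 38% of its change in bond order at the transition state, and C4-N6 has made 33% of its change in bond order. For the nitrogen-nitrogen bond, N7-N6 has made 74% of its change in bond order. Set against the breaking bond, N7-N6 is further along than C4-N6 at the transition state. Set against the other forming bond, at the transition state, N9-C4 is less advanced than N7-N6. On the forecaster's pair of bonds: the blind forecast that C4-N6 would be further along than N9-C4 at the transition state stays open: the calculation does not settle it.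

What has become of the former double bond? The calculation gives an N9-N7 bond order of 1.11 at the transition state.

Which side does the saddle point look like? The calculation finds that on average the three forming and breaking bonds stand at 48% of their change in bond order, and this is a central transition state.

How is the charge spread over the four ring atoms? The calculation puts C4 with a charge of 0.28 e at the transition state and N9 with a charge of -0.31 e. The other two are N6 with a charge of -0.26 e and N7 with a charge of -0.06 e.

How high is the barrier? The convention is this: unless something else is named, an energy here is an electronic energy at B3LYP-D3/TZVP in the gas phase, and a barrier is counted from the separate reactants, each as the data set optimised it on its own. The energies are the RGD1 data set's own, at B3LYP-D3/TZVP; the set assigned the saddle point to this reaction with a trained classifier and reports no path followed from it at a DFT level; bond orders and charges are ours, at B3LYP-D3(BJ)/def2-SVP on the data set's geometries. The calculation gives a barrier of 84.6 kcal/mol in electronic energy at B3LYP-D3/TZVP in the gas phase (above the separate reactants, each as the data set optimised it on its own). On the height: the blind forecast of 45.0 kcal/mol for the barrier in electronic energy at B3LYP-D3/TZVP in the gas phase (above the separate reactants, each as the data set optimised it on its own) came out 39.6 kcal/mol too low.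

How do the two sides compare? The calculation gives a reaction energy of 24.6 kcal/mol in electronic energy at B3LYP-D3/TZVP in the gas phase (between the molecules of the two sides, each as the data set optimised it on its own).

And the way back? The calculation gives a reverse barrier of 60.0 kcal/mol in electronic energy at B3LYP-D3/TZVP in the gas phase (above the product as the data set optimised it on its own).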